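`O=C[C:1]1=[CH:10][CH2:4][S:9](=O)(=O)[CH2:6][CH:2]=[CH:3]1>>O=C/[C:1]([CH:10]=[CH2:4])=[CH:3]/[CH:2]=[CH2:6].O=[S:9]=O`

`N#Cc1cccc([C:1]2=[CH:10][CH2:4][S:9](=O)(=O)[CH2:6][CH:2]=[CH:3]2)c1>>N#Cc1cccc(/[C:1]([CH:10]=[CH2:4])=[CH:3]/[CH:2]=[CH2:6])c1.O=[S:9]=O`

The two reactions shown share their class: either one, taken from left to right as drawn, is a cheletropic loss of sulfur dioxide from a 2,7-dihydrothiepine 1,1-dioxide to a hexa-1,3,5-triene whose middle double bond is cis along the chain.

The single change between the two structures is the group on C1: the formyl member carries a formyl group there, the 3-cyanophenyl member a 3-cyanophenyl group. The left-hand side of each reaction is one molecule, a seven-membered ring that contains a sulfonyl group. The ring atoms in sequence are C1, C10, C4, S9, C6, C2 and C3, with double bonds at C1-C10 and C2-C3. The right-hand side is two molecules: sulfur dioxide, made up of S9 and its two oxygen atoms, and an open chain of six carbons in the sequence C4, C10, C1, C3, C2, C6. In both reactions C4-S9 and C6-S9 break, and the ring is opened. C1-C10 and C2-C3 drop to single bonds. C4-C10, C1-C3 and C2-C6 rise to double bonds, which leaves C4 and C6 as the methylene ends of the chain. On both sides the changed group stands on C1. C1-C10 and C1-C3 both end at this atom. On the left-hand side C1 lies two bonds from C4 and three bonds from C6. On the right-hand side C1 is an inner carbon of the chain, and the group branches off there. In the formyl member the carbonyl carbon is bonded directly to C1. In the 3-cyanophenyl member one carbon of a benzene ring is bonded to C1, and the cyano group stands meta to that carbon.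

A reaction energy is, for both members, the difference between the separate, relaxed molecules of the two sides, left-hand side subtracted from right-hand side; only the kind of energy changes; level and medium stay B3LYP-D3(BJ)/def2-SVP and the gas phase; structures are not part of the comparison: reactants and products are those of B3LYP-D3(BJ)/def2-SVP, and so are the harmonic frequencies; which member has the lower, that is the more negative, reaction energy is said only for differences above 1.0 kcal/mol; each free energy is that of ideal gases at 1 atm and 298.15 K; two product molecules have more free motion than the one reactant had, and only the free energy counts that gain of entropy.

Taken in electronic energy, the reaction energy is 11.0 kcal/mol in the formyl member's case and 13.1 kcal/mol in the 3-cyanophenyl member's: a difference of 2.1 kcal/mol, and the formyl member lies lower.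

The reaction energies in free energy are -6.6 kcal/mol (the formyl member) and -4.8 kcal/mol (the 3-cyanophenyl member); the two differ by 1.8 kcal/mol, with the formyl member the lower.

Subtracting the formyl member's reaction energy from the 3-cyanophenyl member's gives the energy of a formal exchange: the 3-cyanophenyl member's reaction forwards, the formyl member's backwards.

Between electronic energy and free energy the shifts in reaction energy are -17.6 kcal/mol for the formyl member, -17.9 kcal/mol for the 3-cyanophenyl member; the difference reads +2.1 kcal/mol in electronic energy and +1.8 kcal/mol in free energy and so changes by 0.3 kcal/mol.

From 92 reactions of this class 128 pairs were formed and counted: the median shift of a reaction energy is 17.9 kcal/mol in size, the median change of a difference 0.3 kcal/mol; eight in ten differences change by 0.7 kcal/mol or less; for the 82 pairs that can be ranked in electronic energy, the ranking in free energy is the same in 75, reversed in none and too close to call in 7; this pair was itself counted.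

For one more pair from the class, estimate the difference in free energy by the one in electronic energy; eight times out of ten the two lie within 0.7 kcal/mol; of the 82 ranked pairs the ranking survives in 75; the 0.3 kcal/mol of a difference compares with 17.9 kcal/mol for a reaction energy on its own: at least double; the counts compare one setting with the other and give no verdict on the harmonic treatment.

In this pair the difference changes by 0.3 kcal/mol, within the rule's 0.7 kcal/mol; the formyl member stays the lower member, in electronic energy and in free energy.

How often such an estimate holds was counted on some computed cases of the class; for further cases it may hold less often.

B3LYP-D3(BJ)/def2-SVP puts the electronic reaction energies too low: on the same geometries ωB97M-V/def2-TZVP gives +20.1 kcal/mol for the formyl member and +21.0 kcal/mol for the 3-cyanophenyl member. By those values the two reaction energies are too close to rank. In free energy, by the same corrections as above, they become +2.5 kcal/mol for the formyl member and +3.1 kcal/mol for the 3-cyanophenyl member, so there the two reaction energies are too close to rank. In free energy each step is therefore uphill, not downhill.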